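`O[C:6](O)=[O:7].C[C:8](C)=[NH:3]`

Student: How high is the barrier when the imine and carbonic acid close to the four-membered ring, and what does the saddle point look like?

Tutor: Let us begin where a forecaster began who saw only the drawn molecules. The forecaster thought at once of two double bonds closing onto each other side by side. It reasoned that such a closure would have no helpful orbital pathway, so a costly step was expected from the start. The forecaster argued that C6 and C8 should both be the electrophilic ends of their double bonds. Joining carbon to carbon and nitrogen to oxygen would then leave neither molecule able to donate into the other, so it expected no polar help. The forecaster assumed that the hydroxyl groups on C6 would feed into the carbonyl group, which should make that double bond reluctant to open. The product was expected to be poor in energy, with a small ring and a weak bond from nitrogen to oxygen. The forecaster inferred that the saddle point should therefore lie late, with both new bonds already contracted. It pictured the carbon-carbon contact as the tighter of the two, and it guessed that the nitrogen-oxygen contact would be slightly wider.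

Now the structures themselves. The reaction is `O[C:6](O)=[O:7].C[C:8](C)=[NH:3]>>C[C:8]1(C)[NH:3][O:7][C:6]1(O)O`. For the names, partner A is `C[C:8](C)=[NH:3]`, which bears N3 and C8, and partner B is `[O:7]=[C:6](O)O`, which bears C6 and O7. Reading the drawing, C8-C6 forms and N3-O7 forms, and the product `C[C:8]1(C)[NH:3][O:7][C:6]1(O)O` is a ring of four atoms. The double bond C8-N3 drops to a single bond, and C6-O7 drops to a single bond as well. At the saddle point the reacting atoms form a ring of four atoms, and the path has a single stage.

Take the geometry next, bond by bond. The optimised saddle point has C8-C6 at 1.84 Å at the transition state, on its way to C8-C6 at 1.57 Å at the product end of the path. The blind forecast of 2.00 Å for C8-C6 at the transition state was 0.16 Å too long. The other contact is N3-O7 at 1.97 Å, and the ring ends with N3-O7 at 1.48 Å at the product end of the path. On this second distance, the blind forecast of 2.05 Å for N3-O7 at the transition state was 0.08 Å too long, which counts as a hit. The motion across the saddle belongs to a single imaginary frequency of 1122i cm-1.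

How far have the bonds come? A word on the measure: the bond orders are of Wiberg's kind, in the IAO basis and the charges are IAO charges, at B3LYP-D3(BJ)/def2-SVP. In the calculation, C8-C6 has covered 56% of the way to its product bond order at the transition state, and N3-O7 has covered 47% of the way to its product bond order. The two old double bonds appear as C8-N3 with a bond order of 1.23 and C6-O7 with a bond order of 1.13. Over both new bonds, on average the two forming bonds stand at 52% of their change in bond order. As to where the saddle point lies on the path, the blind forecast that the transition state would be late does not hold: the transition state is central.

What does it cost to get there? The convention comes before any energy: unless something else is named, an energy here is an electronic energy at ωB97M-V/def2-TZVP on geometries from B3LYP-D3(BJ)/def2-SVP in the gas phase, and a barrier is counted from the separated molecules. A split of the cost into parts is available at the level of the geometry, where the 20.1 kcal/mol of electronic energy to distort partner A, the 37.6 kcal/mol of electronic energy to distort partner B and the electronic interaction energy of 31.9 kcal/mol between them add up to the barrier of 89.6 kcal/mol in electronic energy above the separated molecules at B3LYP-D3(BJ)/def2-SVP in the gas phase. Between the two molecules, the electronic distortion energy of partner B at B3LYP-D3(BJ)/def2-SVP in the gas phase, 37.6 kcal/mol, is larger than that of partner A, 20.1 kcal/mol. The charge that passes is also counted: partner A has given up 0.10 e of charge at the transition state. A second functional yields a barrier in electronic energy above the separated molecules at M06-2X/def2-TZVP//B3LYP-D3(BJ)/def2-SVP in the gas phase that comes to 97.4 kcal/mol. The answer to your question on the height is a barrier in electronic energy above the separated molecules at ωB97M-V/def2-TZVP//B3LYP-D3(BJ)/def2-SVP in the gas phase that comes to 94.2 kcal/mol. The blind forecast of 54.0 kcal/mol for the barrier in electronic energy above the separated molecules at ωB97M-V/def2-TZVP//B3LYP-D3(BJ)/def2-SVP in the gas phase was 40.2 kcal/mol too low.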